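In `COC(=O)OC[C@:1]1([N:6](C)C)[N:8]=[N:9]1>>COC(=O)OC[C:1][N:6](C)C.[N:8]#[N:9]`, the bonds to look at are C1-N8, C1-N9, N8-N9 and C1-N6: which of them are made, and which are broken?

As drawn, from left to right, this step is a loss of dinitrogen from a diazirine to a carbene.

What is the reactant? It is a single neutral molecule with a three-membered ring of one carbon and two nitrogens. C1 is the ring carbon, and N8 and N9 are the ring nitrogens. The two nitrogens are joined to each other by a double bond, and each has C1 as its one other neighbour. No atom in the drawing bears a formal charge.

What sits at C1 beyond the ring? C1 bears no hydrogen. It has two substituents, and each is held by a single bond. One is N6, the nitrogen of a dimethylamino group, which bears two methyl groups. The other is a methylene carbon, and this carbon bears the oxygen of a methyl carbonate group. That oxygen is bonded to a carbonyl carbon, which also bears a methoxy group.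

Which bonds break? C1-N8 breaks and C1-N9 breaks, and the ring opens at C1. The drawing shows no bond forming between atoms that were apart in the reactant. C1-N6 is drawn as a single bond on each side of the arrow. The methyl groups, the methylene carbon and the carbonate group keep their connections as drawn.

What is new on the right? There are two molecules. N8-N9 rises to a triple bond, and N8 and N9 now make up dinitrogen, bonded to nothing else. C1 is now the carbene carbon of the second molecule, and it bears N6 and the methylene carbon as its two neighbours.

B3LYP-D3(BJ)/def2-SVP for energies, geometries and harmonic frequencies alike, an ideal gas at 298.15 K and 1 atm; in this class one molecule passes through the saddle point, and barriers count from the reactant at its lowest located minimum.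

From electronic to Gibbs free energy a barrier adds three changes: zero-point energy, thermal enthalpy, and entropy times minus the temperature.

A correction of -2.1 kcal/mol leads from 14.5 kcal/mol in electronic energy to 12.4 kcal/mol in free energy.

The entropy term alone comes to -0.6 kcal/mol: a single molecule keeps its translation and nearly all its rotation on the way to the saddle point.

53 reactions of the class are counted: their median correction is -2.1 kcal/mol, and four of five run from -2.8 kcal/mol to -1.3 kcal/mol; here it lies inside that range.

What to try on a further reaction of the class: take off 2.1 kcal/mol, allow a margin of 0.8 kcal/mol; at least four cases in five stayed inside that.

14.5 kcal/mol less 2.1 kcal/mol leaves 12.4 kcal/mol; computed: 12.4 kcal/mol; the gap, 0.0 kcal/mol, lies inside the margin.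

How often such an estimate holds was counted on some computed cases of the class; for further cases it may hold less often.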